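Start with what is drawn in `CN(C[CH:4](N)[OH:8])[C:2](O)=[O:1]>>CN(C[C:4](N)=[O:8])[CH:2](O)[OH:1]`: the reacting carbons C2 and C4 sit in one open chain, joined through a methyl-bearing nitrogen and a methylene group. The steps classed with this one are steps that start from one molecule, taken from two public data sets and computed anew; they share one pattern of bonds with it: a carbon-hydrogen bond forms, a hydrogen-oxygen bond forms, a carbon-hydrogen bond breaks, a hydrogen-oxygen bond breaks, a carbon-oxygen single bond becomes a double bond and a carbon-oxygen double bond becomes a single bond. In the steps of one class the same bonds change and the same ones share an atom; the members have at most 10 non-hydrogen atoms.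

The reactant is a carbamic acid on that nitrogen. Its carbon C2 carries the carbonyl oxygen O1, a hydroxyl group and the nitrogen. On the other side of the methylene group stands C4, which bears an amino group, the hydrogen H4 and the hydroxyl oxygen O8 with its hydrogen H8. Both hydrogens that take part sit at the C4 end of the chain, H4 on carbon and H8 on oxygen. Two bonds to hydrogen break, C4-H4 and O8-H8. Two bonds to hydrogen form, C2-H4 and O1-H8. C4-O8 rises to a double bond and C2-O1 drops to a single bond. At the saddle point the reacting atoms C2, O1, H8, O8, C4 and H4 form a ring of six atoms. The product has a primary amide at the C4 end, where C4 now bears the double-bonded O8, the amino group and the methylene group. C2 now bears the former H4, the nitrogen and two hydroxyl groups, one of them O1 with the former H8.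

One level throughout, B3LYP-D3(BJ)/def2-SVP, geometries and harmonic frequencies included; 298.15 K, an ideal gas at 1 atm; in this class one molecule passes through the saddle point; each barrier is taken from the minimum at the reactant end of the path. Three terms lead from the electronic barrier to the free energy of activation: zero-point energy, thermal enthalpy, and minus the temperature times the entropy, each as a change. The electronic barrier of this step, 54.9 kcal/mol, becomes 51.8 kcal/mol in free energy: the correction amounts to -3.1 kcal/mol. Over 76 counted steps of the class: a median correction of -3.2 kcal/mol, -4.3 kcal/mol to -2.5 kcal/mol for four in five; this step's correction lies inside that range. To estimate a further step of this class, take 3.2 kcal/mol off its electronic barrier and expect to be within 1.1 kcal/mol, as for at least four in five counted steps. For this step the median correction gives 51.7 kcal/mol, the computed barrier 51.8 kcal/mol: a gap of 0.1 kcal/mol, inside the margin.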